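`Fc1ccccc1-[n:5]1[n:3][n:6][c:2](C(F)(F)F)[n:8]1`

Each reactant is a tetrazole ring with a trifluoromethyl group on one carbon and a second group on a ring nitrogen. The trifluoromethyl group stands on C2 in both molecules. The group on N5 is the one that varies: 2-fluorophenyl in `Fc1ccccc1-[n:5]1[n:3][n:6][c:2](C(F)(F)F)[n:8]1` and methoxymethyl in `COC[n:5]1[n:3][n:6][c:2](C(F)(F)F)[n:8]1`. Two ring bonds break, C2-N6 and N5-N3, and N3 leaves with N6 as dinitrogen. The open fragment keeps N5, N8 and C2 in a chain, with the varied group at the N5 end. The change therefore sits directly on an atom that loses a bond.

From these structures the forecaster reasoned that N5 would gather electron density as its bond to N3 opened. The forecaster argued that whatever stabilized charge on N5 should lower the barrier. It expected the 2-fluorophenyl ring to spread that density into its pi system, and it expected the fluorine to add an inductive pull. The forecaster judged that this gain would outweigh the conjugation given up in the closed ring. The methoxymethyl group would offer no pi system to receive the density, and its oxygen lone pairs might repel the growing charge. The forecaster concluded that the 2-fluorophenyl member would have the lower barrier, and it also judged how wide the gap would be.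

Energies are given in electronic energy at ωB97M-V/def2-TZVP//B3LYP-D3(BJ)/def2-SVP in the gas phase, unless something else is named, and a barrier is counted from the minimum at the reactant end of the path. The blind forecast that the 2-fluorophenyl member would have the lower barrier holds: the barrier in electronic energy above the minimum at the reactant end of the path at ωB97M-V/def2-TZVP//B3LYP-D3(BJ)/def2-SVP in the gas phase for the 2-fluorophenyl member, 46.2 kcal/mol, is lower than that for the methoxymethyl member, 50.9 kcal/mol. On the size of the gap, the blind forecast of 4.0 kcal/mol for the gap by which the 2-fluorophenyl member would lie below the other, both barriers taken in electronic energy above the minimum at the reactant end of the path at ωB97M-V/def2-TZVP//B3LYP-D3(BJ)/def2-SVP in the gas phase, came out 0.7 kcal/mol too small, which counts as a hit. Stated as the effect of the group on N5, the barrier in electronic energy above the minimum at the reactant end of the path at ωB97M-V/def2-TZVP//B3LYP-D3(BJ)/def2-SVP in the gas phase of the 2-fluorophenyl member lies 4.7 kcal/mol below that of the methoxymethyl member.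

Each member's transition state can now be read bond by bond. The bond orders are of Wiberg's kind, in the IAO basis and the charges are IAO charges, at B3LYP-D3(BJ)/def2-SVP. The varied group stands on N5. The bond to ask about there is N5-N3. At this bond, N5-N3 at the transition state of the methoxymethyl member, 2.23 Å, is shorter than that bond at the transition state of the 2-fluorophenyl member, 2.31 Å. C2-N6 lies opposite N5 in the drawn ring. For this bond the methoxymethyl member shows a C2-N6 distance of 1.80 Å at the transition state of the methoxymethyl member, and the 2-fluorophenyl member shows a C2-N6 distance of 1.77 Å at the transition state of the 2-fluorophenyl member.

Charge comes next, beginning at the atom that bears the varied group. At that atom, the charge on N5 at the transition state of the methoxymethyl member, -0.19 e, is more negative than that at the transition state of the 2-fluorophenyl member, -0.16 e. N6, the atom that parts from C2, is another reacting atom to compare. The methoxymethyl member has a charge of -0.02 e on N6 at the transition state of the methoxymethyl member, and the 2-fluorophenyl member has a charge of 0.00 e on N6 at the transition state of the 2-fluorophenyl member. Among the remaining ring atoms, the two members are about the same in the charge on C2 and the charge on N3, all at the transition state.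

Taking the path as a whole, the transition state is late in both members. Where the step ends, the reaction energy in electronic energy between the minima at the two ends of the path at ωB97M-V/def2-TZVP//B3LYP-D3(BJ)/def2-SVP in the gas phase for the 2-fluorophenyl member, 19.6 kcal/mol, is lower than that for the methoxymethyl member, 23.6 kcal/mol.

Does the N5-N3 distance at the transition state go along with the barrier here?

In this pair the lower barrier in electronic energy above the minimum at the reactant end of the path at ωB97M-V/def2-TZVP//B3LYP-D3(BJ)/def2-SVP in the gas phase goes with the longer N5-N3 distance at the transition state.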